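The bonds at stake in `O=[C:4]1[CH2:5][C@@H:3](Br)[CH2:8]1>>O=[C:4]=[CH2:5].Br[CH:3]=[CH2:8]` are C5-C3, C8-C4, C5-C4 and C3-C8, and all four lie in one ring. Two of them have to break: C5-C3 and C8-C4. The two others remain as connections between their atoms: C5-C4 rises to a double bond and C3-C8 rises to a double bond. No new connection between atoms has to be made, so the change amounts to cutting a ring across two opposite sides.

The reactant `O=[C:4]1[CH2:5][C@@H:3](Br)[CH2:8]1` is a four-membered ring of carbon atoms. C4 is the carbonyl carbon, joined to oxygen by a double bond and to the two methylene carbons C5 and C8. C3 stands across the ring from C4, bears the bromine and one hydrogen, and is joined to C5 and C8. The two bonds that break share no atom, and the cut divides the four ring carbons into two pairs.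

The pair C4 and C5 keeps the oxygen and leaves as ketene, `[CH2:5]=[C:4]=O`, in which C4 carries two double bonds, one to oxygen and one to C5. The pair C3 and C8 keeps the bromine and leaves as bromoethene, `[CH2:8]=[CH:3]Br`, with the bromine on C3 and with C8 as the methylene end. No hydrogen changes its carbon: C5 and C8 each keep two, and C3 keeps one. One neutral molecule enters the step and two neutral molecules leave it, and no drawn structure carries a formal charge.

Energies are electronic, at B3LYP-D3(BJ)/def2-SVP; the barrier is counted from the minimum at the reactant end of the path; each number in a solvent rests on single points at the gas-phase geometries and is set against the gas phase; 0.5 kcal/mol or less counts as about the same. The calculation gives this step a barrier of 53.8 kcal/mol in the gas phase. Acetonitrile lowers the barrier by 1.0 kcal/mol in the conductor-like model and raises it by 0.7 kcal/mol in SMD. Toluene lowers the barrier by 0.5 kcal/mol in the conductor-like model and raises it by 1.1 kcal/mol in SMD: the first counts as about the same as in the gas phase. Between the two solvents in the conductor-like model the barrier differs by 0.5 kcal/mol, which counts as about the same. The charges are IAO charges. The labelled atoms are the four ring carbons C3, C4, C5 and C8 of the drawn reactant, and the bonds changing at them are C5-C3 and C8-C4, which break, and C5-C4 and C3-C8, which rise to double bonds. The labelled atoms bear about as much charge, whatever its sign, at the transition state as at the reactant end of the path: within 0.10 e. Of every 100 of the 8,461 steps computed alike whose labelled atoms bear about as much charge, signs aside, at the transition state, within 0.10 e, acetonitrile in the conductor-like model lowers the barrier in 54, leaves it about the same in 33 and raises it in 13: this step is one of the 54 with the lower barrier; in SMD acetonitrile raises this step's barrier.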